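Study notes, one step, starting at the reactant end of the path, where two separate molecules stand. Drawn with labels, the whole step is `Cl[C:8]#[N+:1][N-:2]c1ccccc1.N#CC[CH:6]=[CH2:3]>>N#CC[C@H:6]1[C:8](Cl)=[N:1][N:2](c2ccccc2)[CH2:3]1`. Left partner, atom by atom. C8 carries the chlorine and is triply bonded to N1. N1 carries the formal plus charge, and N2, its neighbour, carries the formal minus charge and also bears the phenyl ring. So the chain runs C8, N1, N2, and its two ends are C8 and N2. Second partner. C6 and C3 are joined by the double bond. C3 is the bare methylene end, and C6 holds one hydrogen and a methylene group that bears the cyano group.

The step drawn here, read from left to right, is a 1,3-dipolar cycloaddition of a nitrile imine to an alkene.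

Reading the two sides of the drawing against each other, two bonds form: C8-C6 and N2-C3. C6-C3 drops to a single bond, and C8-N1 drops from a triple to a double bond. The chlorine stays on C8, the phenyl ring stays on N2, and the arm with the cyano group stays on C6. The right side of the drawing is `N#CC[C@@H:6]1[CH2:3][N:2](c2ccccc2)[N:1]=[C:8]1Cl`, which holds a five-membered ring with two adjacent nitrogens. Walking round that ring from C8, one passes N1, N2, C3 and C6, then comes back to C8.

Conventions for these notes: what follows is electronic energy at B3LYP-D3(BJ)/def2-SVP in the gas phase wherever nothing else is named, with each barrier counted from the complex of the two partners. As for the bonds, the charges are IAO charges and the bond orders are of Wiberg's kind, in the IAO basis.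

Now the atoms to watch along the path, C8 and C6 on one side and N2 and C3 on the other: at 26% of the stretch of the path in which the bonds change the electronic energy at B3LYP-D3(BJ)/def2-SVP in the gas phase is 5.7 kcal/mol above the complex of the two partners, with C8-C6 at 2.48 Å (bond order 0.14), N2-C3 at 2.57 Å (0.12).

Where does the transition state lie? The transition state lies at 34% of the stretch of the path in which the bonds change.

How high does it stand? The climb comes out as a barrier of 6.0 kcal/mol in electronic energy above the complex of the two partners at B3LYP-D3(BJ)/def2-SVP in the gas phase, with a barrier of 8.8 kcal/mol in electronic energy above the complex of the two partners at ωB97M-V/def2-TZVP//B3LYP-D3(BJ)/def2-SVP in the gas phase right beside it.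

How far have the two forming bonds come at the transition state? The two forming bonds have made 19% of their change in bond order at the transition state, on average: by that measure (under 40% early, over 60% late) it is early; where it lies on the way, in per cent of the stretch, is another measure.

The path runs in one stage.

Back to C8-C6 and N2-C3 at the other side of the stretch: at 98% of the stretch of the path in which the bonds change the electronic energy at B3LYP-D3(BJ)/def2-SVP in the gas phase is 43.8 kcal/mol below the complex of the two partners, with C8-C6 at 1.57 Å (bond order 0.95), N2-C3 at 1.67 Å (0.88).

At 98% of that stretch the path is not yet at its end: the energy there lies 18.5 kcal/mol above the minimum at the product end of the path. For the step, the calculation gives a reaction energy of -62.3 kcal/mol in electronic energy between the minima at the two ends of the path at B3LYP-D3(BJ)/def2-SVP in the gas phase.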